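`Fc1cc(F)cc([C:7]2=[C:4](C(F)(F)F)[CH2:3][C:9](=[O:5])[CH2:6]2)c1>>[O+:5]#[C-:9].Fc1cc(F)cc([C:7](=[CH2:6])[C:4](C(F)(F)F)=[CH2:3])c1`

`FC(F)(F)[C:4]1=[C:7](Br)[CH2:6][C:9](=[O:5])[CH2:3]1>>[O+:5]#[C-:9].FC(F)(F)[C:4]([C:7](Br)=[CH2:6])=[CH2:3]`

One class holds both reactions shown: taken from left to right as drawn, either one is a cheletropic loss of carbon monoxide from a cyclic ketone to a diene.

The single change between the two structures is the group on C7: the 3,5-difluorophenyl member bears a 3,5-difluorophenyl ring at that atom, the bromo member a bromine atom. On the left-hand side of each reaction stands one molecule, a ring of five atoms, C3, C4, C7, C6 and C9, with a double bond between C4 and C7, a trifluoromethyl group on C4, and the ketone carbon C9 bonded to O5 and to the methylene carbons C3 and C6. On the right-hand side of each stand two molecules: carbon monoxide, made up of C9 and O5, and an open-chain diene with methylene ends at C3 and C6. The same bonds change in both members. C6-C9 and C3-C9 break, and the ring is gone. C6-C7 rises to a double bond, C4-C3 rises to a double bond, and C7-C4 drops to a single bond. C9-O5 is double on the left-hand side and triple on the right-hand side. The changed group sits on C7 on both sides. C7 is an atom whose bonds change, in C6-C7 and C7-C4, and C6, an end of the broken C6-C9, is bonded to it.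

In the solvent model no structure is relaxed again: reactants and products stand as optimised in the gas phase; one definition serves both members: right-hand side less left-hand side, taken between the separate, relaxed molecules of the two sides; the level B3LYP-D3(BJ)/def2-SVP and electronic energy are common to the four reaction energies; reaction energies are ranked with their signs, the more negative being the lower, and not ranked at 1.0 kcal/mol or less apart.

In the gas phase the 3,5-difluorophenyl member shows a reaction energy of 31.9 kcal/mol, the bromo member one of 29.9 kcal/mol; the two differ by 2.0 kcal/mol, with the bromo member the lower.

Taken in a conductor-like polarizable continuum model of acetonitrile, the reaction energy is 35.0 kcal/mol in the 3,5-difluorophenyl member's case and 32.7 kcal/mol in the bromo member's; the two differ by 2.3 kcal/mol, with the bromo member the lower.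

Run the bromo member's reaction forwards and the 3,5-difluorophenyl member's backwards, on paper: the energy of that exchange is the bromo member's reaction energy less the 3,5-difluorophenyl member's.

As the medium changes, the 3,5-difluorophenyl member's reaction energy shifts by +3.1 kcal/mol, the bromo member's by +2.8 kcal/mol; the difference reads -2.0 kcal/mol in the gas phase and -2.3 kcal/mol in the conductor-like model of acetonitrile and so changes by 0.3 kcal/mol.

The count for this class covers 320 pairs built from 264 reactions: one reaction energy shifts by 2.3 kcal/mol and a pair's difference by 0.4 kcal/mol (median sizes); in eight pairs out of ten the difference changes by 0.9 kcal/mol at most; a lower member is named in the gas phase in 192 pairs; in the conductor-like model of acetonitrile that member stays lower in 175, gives way in none, and the call is too close in 17; this pair was itself counted.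

For a pair of the class that was not counted, the difference in the conductor-like model of acetonitrile can be put equal to the one in the gas phase, a rule that is off by 0.9 kcal/mol or less eight times out of ten; of the 192 ranked pairs the ranking survives in 175; the 0.4 kcal/mol of a difference compares with 2.3 kcal/mol for a reaction energy on its own: at least double; whether the continuum model is right in itself, these counts do not say.

In this pair the difference changes by 0.3 kcal/mol, within the rule's 0.9 kcal/mol; the bromo member stays the lower member, in the gas phase and in the conductor-like model of acetonitrile.

How often such an estimate holds was counted on some computed cases of the class; for further cases it may hold less often.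

On the same geometries the more reliable ωB97M-V/def2-TZVP gives gas-phase reaction energies of +25.3 kcal/mol for the 3,5-difluorophenyl member and +24.4 kcal/mol for the bromo member. By those values the two reaction energies are too close to rank.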